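The acetoxy group of the diene `[CH2:6]=[CH:5]/[CH:4]=[CH:2]/OC(C)=O` sits on C2, one terminal carbon of the chain C2, C4, C5, C6, while C6 is a bare methylene end. The reaction as drawn is `CC(=O)O/[CH:2]=[CH:4]/[CH:5]=[CH2:6].c1coc(C[CH:7]=[O:3])c1>>CC(=O)O[C@H:2]1[CH:4]=[CH:5][CH2:6][O:3][C@H:7]1Cc1ccco1`. The partner is an aldehyde, `[O:3]=[CH:7]Cc1ccco1` in the 2-furyl member and `[O:3]=[CH:7]CF` in the fluoro member, with C7 as its carbonyl carbon and O3 as its oxygen. In both aldehydes C7 bears a methylene, and the members differ in what stands on that methylene: a 2-furyl ring in one, a fluorine atom in the other. The varied group thus stands one atom away from C7, on the neighbour of an atom that gains a bond. Two bonds form, C2-C7 and C6-O3, and they close a ring of six atoms. C7-O3 drops to a single bond, C2-C4 and C5-C6 drop to single bonds, and C4-C5 rises to a double bond.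

The forecaster reasoned that the aldehyde would decide the barrier. The forecaster argued that a C7 more depleted of electron density would give a lower barrier. Fluorine on the neighbouring carbon was expected to pull electron density through the bond and make C7 the better acceptor for C2. The methylene should keep the furan ring out of conjugation with the carbonyl, and its influence on C7 should be weak. The forecaster expected the fluoro member to have the lower barrier, and it also guessed a size for the gap between the two.

Unless the sentence names something else, read every energy as electronic energy at ωB97M-V/def2-TZVP on geometries from B3LYP-D3(BJ)/def2-SVP in the gas phase and every barrier as measured from the separated molecules. The blind forecast that the fluoro member would have the lower barrier does not hold: the barrier in electronic energy above the separated molecules at ωB97M-V/def2-TZVP//B3LYP-D3(BJ)/def2-SVP in the gas phase for the fluoro member, 23.5 kcal/mol, is higher than that for the 2-furyl member, 22.3 kcal/mol. On the size of the separation, the blind forecast of 2.5 kcal/mol for the gap by which the fluoro member would lie below the other, both barriers taken in electronic energy above the separated molecules at ωB97M-V/def2-TZVP//B3LYP-D3(BJ)/def2-SVP in the gas phase, came out 3.7 kcal/mol too large. Side by side, the barrier in electronic energy above the separated molecules at ωB97M-V/def2-TZVP//B3LYP-D3(BJ)/def2-SVP in the gas phase of the fluoro member lies 1.2 kcal/mol above that of the 2-furyl member.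

Attention now turns to the transition state of each member. The reacting atoms of each form a ring of six atoms, in the endo shape. By bond order is meant the Wiberg bond order in the IAO basis, by charge the IAO charge, at B3LYP-D3(BJ)/def2-SVP. The transition state is central in both members. The varied group stands next to C7, one end of the forming bond C2-C7, and this atom comes up for inspection. At that atom, the charge on C7 at the transition state of the fluoro member, 0.13 e, is more negative than that at the transition state of the 2-furyl member, 0.16 e. Next come C2, C6 and O3 and the two forming bonds, C2-C7 and C6-O3: the two members are about the same in the mean share of their change in bond order that the two forming bonds have made, the charge on C2, the charge on C6, the charge on O3 and the synchronicity, all at the transition state.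

The step ends in the ring of the product, and for this end of the path the reaction energy in electronic energy between the separate, relaxed molecules of the two sides at ωB97M-V/def2-TZVP//B3LYP-D3(BJ)/def2-SVP in the gas phase for the 2-furyl member, -29.9 kcal/mol, and that for the fluoro member, -29.5 kcal/mol, are about the same. The same two barriers can also be read with the method that supplied the geometries, where the barrier in electronic energy above the separated molecules at B3LYP-D3(BJ)/def2-SVP in the gas phase for the 2-furyl member, 16.7 kcal/mol, and that for the fluoro member, 16.6 kcal/mol, are about the same.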